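Question: which bonds change in `C[C:1]#[N+:7][CH2-:3].CS[CH:4]=[CH2:2]>>CS[C@@H:4]1[CH2:3][N:7]=[C:1](C)[CH2:2]1`, and what barrier does the step carry?

In `[CH2-:3][N+:7]#[C:1]C`, a methyl group sits on C1, C1 is triple-bonded to N7, which bears the positive charge, and C3 next to N7 is a methylene end bearing the negative charge. In `[CH2:2]=[CH:4]SC`, a methylsulfanyl group sits on C4 through its sulfur, and C2, the other carbon of the double bond, is a terminal methylene.

As drawn, from left to right, this step is a 1,3-dipolar cycloaddition of a nitrile ylide to an alkene.

C1-C2 forms between the methyl-bearing carbon and the terminal methylene. C3-C4 forms between the methylene end of the ylide and the sulfur-bearing carbon. C2-C4 drops to a single bond, and the carbon-nitrogen triple bond is drawn as a double bond in the product, with both formal charges gone. The product is a five-membered ring of C1, C2, C4, C3 and N7, and C4 is drawn there as a stereocentre.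

Every barrier is taken from the separated molecules; nothing was optimised in a solvent model: the gas-phase geometries are kept, and the energy in such a model is computed on them as they are; barriers are told in electronic energy, at B3LYP-D3(BJ)/def2-SVP. This step has a barrier of 5.8 kcal/mol in the gas phase and one of 6.7 kcal/mol in a conductor-like polarizable continuum model of toluene: the change of medium shifts the barrier by +0.9 kcal/mol. With 166 steps of this class counted, a median shift of +1.0 kcal/mol is found, and a span of +0.5 kcal/mol to +1.5 kcal/mol for eight of ten; this step belongs to those counted and lies within that span. If a further step of this class is in question, the barrier in the gas phase plus 1.0 kcal/mol serves as the estimate of the one in the conductor-like model of toluene; the margin that goes with the estimate is 0.5 kcal/mol, the span's greatest distance from the median; such a margin leaves the continuum model's own error aside. With this step's own numbers the rule reads 5.8 kcal/mol plus 1.0 kcal/mol, or 6.8 kcal/mol; in the conductor-like model of toluene the calculation finds 6.7 kcal/mol, a distance of 0.1 kcal/mol, inside the margin; the barrier in the gas phase, left as it is, lies 0.9 kcal/mol from the value computed in the conductor-like model of toluene.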